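Two bonds have to be made and one broken in `CC(C)C[C:8][O:6]C.CC[SiH3:3]>>CC[SiH2:3][C@H:8](CC(C)C)[O:6]C`: C8-Si3 forms, C8-H3 forms, and Si3-H3 breaks. The step drawn here, read from left to right, is an insertion of a singlet carbene into the Si-H bond of a hydrosilane. Partner A is `C[O:6][C:8]CC(C)C`, which bears O6 and C8, and partner B is `CC[SiH3:3]`, which bears Si3 and H3.

What sits on the reacting atoms? As drawn, C8 has two neighbours: O6, which carries a methyl group, and the methylene end of an isobutyl group. Si3 carries an ethyl group, H3 and two other hydrogens. In the product, C8 has four neighbours: Si3, the former H3, O6 and that methylene end. Now look at what is open. Does silicon reach C8 with H3 still sitting on Si3, or does H3 cross in the same motion? Which partner pays for the change of shape? How high is the climb, and where does the step end?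

Go to the transition state, where the optimised structure has C8-Si3 at 2.33 Å and C8-H3 at 2.29 Å and Si3-H3 at 1.52 Å at the transition state. For comparison, the path starts with Si3-H3 measuring 1.49 Å at the reactant end of the path, and it ends with C8-Si3 measuring 1.91 Å at the product end of the path and C8-H3 measuring 1.11 Å.

To put a measure on this, note that by bond order is meant the Wiberg bond order in the IAO basis, by charge the IAO charge, at B3LYP-D3(BJ)/def2-SVP. How far has each bond come? C8-Si3 stands at 33% of its change in bond order at the transition state, C8-H3 stands at 8% of its change in bond order, and Si3-H3 stands at 11% of its change in bond order. Which of the two new bonds at C8 has come further? At the transition state, C8-Si3 is further along than C8-H3. And where on the path are you? The three forming and breaking bonds have made 17% of their change in bond order on average at the transition state, and the saddle point is early.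

What happens to the charge at the carbon? You start with C8 with a charge of 0.02 e at the reactant end of the path and arrive at C8 with a charge of 0.09 e at the transition state.

Now to the energies. Unless something else is named, an energy here is an electronic energy at ωB97M-V/def2-TZVP on geometries from B3LYP-D3(BJ)/def2-SVP in the gas phase and a barrier is counted from the separated molecules. How high is the climb? The calculation gives a -1.2 kcal/mol barrier above the separated molecules, in electronic energy at ωB97M-V/def2-TZVP//B3LYP-D3(BJ)/def2-SVP in the gas phase. The same saddle point has a 2.4 kcal/mol barrier above the complex of the two partners, in electronic energy at ωB97M-V/def2-TZVP//B3LYP-D3(BJ)/def2-SVP in the gas phase. The separated molecules first bind to a complex that lies 3.6 kcal/mol below them; the saddle point lies above that complex and below the separated molecules: hence the minus sign.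

What does it cost to bend each partner into shape? The electronic distortion energy of partner A at B3LYP-D3(BJ)/def2-SVP in the gas phase, 1.8 kcal/mol, is smaller than that of partner B, 6.8 kcal/mol. Between the two bent partners you then have an electronic interaction energy of -11.2 kcal/mol between the two distorted partners at the transition state at B3LYP-D3(BJ)/def2-SVP in the gas phase.

And where does the step end? It arrives at a reaction energy of -69.8 kcal/mol between the separate, relaxed molecules of the two sides, in electronic energy at ωB97M-V/def2-TZVP//B3LYP-D3(BJ)/def2-SVP in the gas phase.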